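`CC(=O)OC[C:10](=[O:2])[CH:4]=[C:3]=[O:8].[CH:6]#[CH:5]>>CC(=O)OC[c:10]1[o:2][cH:6][cH:5][c:3](=[O:8])[cH:4]1`

`Fc1cccc([C:10]([CH:4]=[C:3]=[O:8])=[O:2])c1.[CH:6]#[CH:5]>>Fc1cccc(-[c:10]2[cH:4][c:3](=[O:8])[cH:5][cH:6][o:2]2)c1`

Read from left to right, both reactions drawn here are of one class: each is a [4+2] cycloaddition of an alpha-oxoketene with an alkyne to a 4H-pyran-4-one.

One group is swapped between the two drawings: the acetoxymethyl member carries an acetoxymethyl group on C10, and the 3-fluorophenyl member carries a 3-fluorophenyl group on that same atom. In the acetoxymethyl member, that group is a methylene joined to C10 whose other bond goes to the oxygen of an acetate ester. In the 3-fluorophenyl member, it is a benzene ring bonded directly to C10, with fluorine at a meta position. Everything else is common to both. The ketone carbon C10 holds O2 and C4, and C4 is double-bonded to C3, the ketene carbon, which holds O8. The partner in each case is acetylene, with C5 and C6 joined by a triple bond. Two bonds form, O2-C6 and C3-C5, so a six-membered ring closes through O2, C6, C5, C3, C4 and C10. None breaks. O2-C10 drops to a single bond, C10-C4 rises to a double bond, C4-C3 drops to a single bond, and C6-C5 drops to a double bond. C10 takes on no new partner, and it is bonded directly to O2, one of the atoms forming a new bond. Each product is a pyranone ring with C3 as the ring ketone carbon and the changed group still on C10.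

Two barriers that lie 1.0 kcal/mol or less apart count as too close to call; each structure is optimised at B3LYP-D3(BJ)/def2-SVP, and the harmonic frequencies are computed on it at the same level; the zero of both barriers is the separated molecules; the numbers compared are barriers at B3LYP-D3(BJ)/def2-SVP in the gas phase; 298.15 K and 1 atm, ideal gas, are the conditions of the free energies; from two separated molecules a barrier in free energy also counts the free motion that is lost when the two move as one at the saddle point, which the electronic energy leaves out.

The acetoxymethyl member comes to a barrier of 15.9 kcal/mol in electronic energy, the 3-fluorophenyl member to one of 14.6 kcal/mol, a gap of 1.3 kcal/mol with the 3-fluorophenyl member as the lower.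

In free energy one finds a barrier of 26.8 kcal/mol for the acetoxymethyl member and of 26.0 kcal/mol for the 3-fluorophenyl member; with 0.8 kcal/mol between the two, the barriers are too close to call.

From electronic energy to free energy the acetoxymethyl member's barrier moves by +10.9 kcal/mol and the 3-fluorophenyl member's by +11.4 kcal/mol; the gap, the 3-fluorophenyl member's barrier less the acetoxymethyl member's, goes from -1.3 kcal/mol to -0.8 kcal/mol: a move of 0.5 kcal/mol.

Among 299 counted pairs that 216 reactions of the class form, by size, the median move is 12.7 kcal/mol for a barrier and 0.5 kcal/mol for a gap, and eight gaps of ten move by 0.8 kcal/mol or less; where the gap is called in electronic energy, in 196 pairs, the order holds in free energy in 170, turns in none and is too close to call in 26; this pair is among those counted.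

When a further pair of the class is taken up, the gap in free energy is estimated as the gap in electronic energy, plus or minus 0.8 kcal/mol in eight cases of ten; a single barrier is another matter: its median move, 12.7 kcal/mol, is at least twice the gap's, 0.5 kcal/mol; these numbers are on the change of the kind of energy alone, not on how true the harmonic treatment is.

Worked on this pair: a move of 0.5 kcal/mol, within the allowance of 0.8 kcal/mol; the pair's order, called in electronic energy, comes too close to call in free energy.

How often such an estimate holds was counted on some computed cases of the class; for further cases it may hold less often.

The electronic barriers are better taken from ωB97M-V/def2-TZVP, which on the same geometries gives 22.5 kcal/mol for the acetoxymethyl member and 22.5 kcal/mol for the 3-fluorophenyl member. By those values the two barriers are too close to rank.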